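Notes to self on the cycloaddition of `N#C[C:8]#[N+:6][O-:7]` with `CC(=O)/[CH:3]=[CH:1]/C(F)(F)F`. The ring in which the bonds change: at the saddle point the reacting atoms C8, N6, O7, C1 and C3 form a ring of five atoms, and the acetyl carbonyl group is s-cis to the reacting double bond C3-C1.

The labelled reaction, for reference, is `N#C[C:8]#[N+:6][O-:7].CC(=O)/[CH:3]=[CH:1]/C(F)(F)F>>CC(=O)[C@@H:3]1[C:8](C#N)=[N:6][O:7][C@H:1]1C(F)(F)F`. Reading it off the drawings: C8 carries the cyano group and is triply bonded to N6, which bears the formal positive charge; O7 bears the negative one. In the alkene, C3 sits next to the acetyl group and C1 carries the trifluoromethyl group. Two new bonds are needed. C8-C3 forms, and O7-C1 forms. The bond C3-C1 drops to a single bond, and C8-N6, drawn triple in the reactant, is drawn double in the product `CC(=O)[C@@H]1C(C#N)=NO[C@H]1C(F)(F)F`. The product is a five-membered heterocycle with the acetyl and trifluoromethyl groups on neighbouring ring carbons.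

Bookkeeping on method: the saddle point and the minima on both sides were optimised at B3LYP-D3(BJ)/def2-SVP, and every other level here is a single point on those structures. To fix the convention: the level is B3LYP-D3(BJ)/def2-SVP in the gas phase and the energies are given in electronic energy, unless something else is named; a barrier is counted from the separated molecules.

Questions to keep in mind when I reread this. How high is the barrier of this step at the geometry's own level? What does going to each of the other levels do to that number, and by how much? What does each level say about the reaction energy?

Shifts come before the absolute values, and I take the levels one name after another. To begin the series of single points, set against B3LYP-D3(BJ)/def2-SVP, M06-2X/6-31G(d)//B3LYP-D3(BJ)/def2-SVP raises the barrier, counted from the separated molecules, by 2.4 kcal/mol, both in electronic energy in the gas phase. Moving along the series, set against B3LYP-D3(BJ)/def2-SVP, PBE0-D3(BJ)/def2-SVP//B3LYP-D3(BJ)/def2-SVP moves the barrier, counted from the separated molecules, by 0.2 kcal/mol, which counts as about the same, both in electronic energy in the gas phase. For the remaining level, set against B3LYP-D3(BJ)/def2-SVP, ωB97X-D/def2-TZVP//B3LYP-D3(BJ)/def2-SVP raises the barrier, counted from the separated molecules, by 6.3 kcal/mol, both in electronic energy in the gas phase.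

Now the barriers themselves, same order of levels: keeping the structures of the saddle point and of the minima on both sides as B3LYP-D3(BJ)/def2-SVP gave them, the barrier in electronic energy above the separated molecules in the gas phase is 8.6 kcal/mol at B3LYP-D3(BJ)/def2-SVP, 10.9 kcal/mol at M06-2X/6-31G(d), 8.7 kcal/mol at PBE0-D3(BJ)/def2-SVP and 14.9 kcal/mol at ωB97X-D/def2-TZVP.

Reaction energies get their own paragraph, same order again. The geometry's own level yields a -40.5 kcal/mol reaction energy in electronic energy between the separate, relaxed molecules of the two sides at B3LYP-D3(BJ)/def2-SVP in the gas phase. Next in line stands a -53.0 kcal/mol reaction energy in electronic energy between the separate, relaxed molecules of the two sides at M06-2X/6-31G(d)//B3LYP-D3(BJ)/def2-SVP in the gas phase. After that I note a -47.7 kcal/mol reaction energy in electronic energy between the separate, relaxed molecules of the two sides at PBE0-D3(BJ)/def2-SVP//B3LYP-D3(BJ)/def2-SVP in the gas phase. The final entry for this step is a -44.6 kcal/mol reaction energy in electronic energy between the separate, relaxed molecules of the two sides at ωB97X-D/def2-TZVP//B3LYP-D3(BJ)/def2-SVP in the gas phase.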